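`Cl[C:3]([CH:4]=[C:10]=[O:6])=[O:1].COc1ccccc1[C:9](C)=[O:5]`

A chlorine atom and the carbonyl oxygen O1 sit on C3 of the first molecule, and C3 is joined through C4 to the ketene carbon C10, which carries O6. The second molecule is a ketone, and its carbonyl carbon C9 bears a methyl group and an ortho-methoxyphenyl group, with O5 as the carbonyl oxygen. Drawn in full, the step is `Cl[C:3]([CH:4]=[C:10]=[O:6])=[O:1].COc1ccccc1[C:9](C)=[O:5]>>COc1ccccc1[C@@:9]1(C)[O:1][C:3](Cl)=[CH:4][C:10](=[O:6])[O:5]1`. The new bonds are O1-C9 and C10-O5. The product holds a six-membered ring. In that ring C3-C4 rises to a double bond, while O1-C3, C4-C10 and C9-O5 each drop to a single bond. The step drawn here, read from left to right, is a [4+2] cycloaddition of an alpha-oxoketene with a carbonyl compound to a 1,3-dioxin-4-one.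

From the structures the ketene carbon C10 would be highly electrophilic. The forecaster reasoned that the chlorine on C3 should make it still more electrophilic and should lower the barrier. The forecaster judged that the ketone should be a poor partner, since C9 would be less electrophilic than an aldehyde carbon and would give up its aryl conjugation on becoming tetrahedral. The forecaster concluded that these effects would offset each other in the barrier. The forecaster reasoned that trading the ketene system and a carbonyl pi bond for two carbon-oxygen single bonds, an ester carbonyl and a vinyl chloride double bond should be favourable. The loss of aryl conjugation and the ketal-like quaternary centre should temper that gain.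

For the energies that follow, barriers are counted from the separated molecules; unless something else is named they are given in electronic energy, in the gas phase, at ωB97M-V/def2-TZVP//B3LYP-D3(BJ)/def2-SVP. The calculation gives a 2.1 kcal/mol barrier in electronic energy above the separated molecules at ωB97M-V/def2-TZVP//B3LYP-D3(BJ)/def2-SVP in the gas phase. Concerning this height, the blind forecast of 14.0 kcal/mol for the barrier in electronic energy above the separated molecules at ωB97M-V/def2-TZVP//B3LYP-D3(BJ)/def2-SVP in the gas phase came out 11.9 kcal/mol too high.

Zero-point energy is the vibrational energy that a molecule keeps even in its lowest vibrational state. With that term the step shows a 3.9 kcal/mol barrier in electronic energy with zero-point energy above the separated molecules at ωB97M-V/def2-TZVP//B3LYP-D3(BJ)/def2-SVP in the gas phase. Enthalpy comes next, with a 3.2 kcal/mol barrier in enthalpy above the separated molecules at ωB97M-V/def2-TZVP//B3LYP-D3(BJ)/def2-SVP in the gas phase. Free energy brings an 18.0 kcal/mol barrier in free energy (harmonic, 1 atm) above the separated molecules at ωB97M-V/def2-TZVP//B3LYP-D3(BJ)/def2-SVP in the gas phase. Going from electronic energy to free energy (harmonic, 1 atm) at B3LYP-D3(BJ)/def2-SVP in the gas phase raises the barrier, counted from the separated molecules, by 15.9 kcal/mol. Treating the low modes after Grimme yields an 18.6 kcal/mol barrier in free energy (low modes after Grimme, 1 atm) above the separated molecules at ωB97M-V/def2-TZVP//B3LYP-D3(BJ)/def2-SVP in the gas phase. Moving the standard state gives a 16.1 kcal/mol barrier in free energy (harmonic, 1 M) above the separated molecules at ωB97M-V/def2-TZVP//B3LYP-D3(BJ)/def2-SVP in the gas phase and a 16.7 kcal/mol barrier in free energy (low modes after Grimme, 1 M) above the separated molecules at ωB97M-V/def2-TZVP//B3LYP-D3(BJ)/def2-SVP in the gas phase.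

The calculation also has a 10.1 kcal/mol barrier in electronic energy above the complex of the two partners at ωB97M-V/def2-TZVP//B3LYP-D3(BJ)/def2-SVP in the gas phase. On the same zero, the step shows a 13.0 kcal/mol barrier in free energy (low modes after Grimme, 1 atm) above the complex of the two partners at ωB97M-V/def2-TZVP//B3LYP-D3(BJ)/def2-SVP in the gas phase. Counted from the complex of the two partners the barrier in electronic energy at B3LYP-D3(BJ)/def2-SVP in the gas phase is 10.3 kcal/mol higher than counted from the separated molecules. One caution: in a basis of this size each partner borrows the other's basis functions once the two are close, which lowers the complex and the transition state by a few kcal/mol against the separated molecules (basis-set superposition).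

The path ends at the product. The step has a reaction energy in electronic energy between the minima at the two ends of the path at ωB97M-V/def2-TZVP//B3LYP-D3(BJ)/def2-SVP in the gas phase that comes to -11.0 kcal/mol. The same path shows a reaction energy in electronic energy between the minima at the two ends of the path at B3LYP-D3(BJ)/def2-SVP in the gas phase that comes to -6.8 kcal/mol. The two sides show a reaction energy in electronic energy between the separate, relaxed molecules of the two sides at ωB97M-V/def2-TZVP//B3LYP-D3(BJ)/def2-SVP in the gas phase that comes to -19.1 kcal/mol. The blind forecast of -17.0 kcal/mol for the reaction energy in electronic energy between the separate, relaxed molecules of the two sides at ωB97M-V/def2-TZVP//B3LYP-D3(BJ)/def2-SVP in the gas phase came out 2.1 kcal/mol too high.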